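Start with what the forecaster could see, and what it could not. It had the drawn step, `C[C:2](=O)[O:6]/[CH:7]=[C:5](/CC#N)[C:1](C)=[O:4]>>C[C:2](=O)[O:4]/[C:1](C)=[C:5](/CC#N)[CH:7]=[O:6]`, and it was told which bonds change, along with the level and the medium. It had no number of the calculation. You have the same drawing, so read it with me.

The step drawn here, read from left to right, is a 1,5-shift of an acyl group between the two oxygens of an enol ester of a 1,3-dicarbonyl compound.

On the left, the acetyl carbon C2 is attached to O6, and O6 is attached to C7. C7 is double-bonded to C5. C5 carries the cyanomethyl group and is joined to C1, and C1 carries a methyl group and the ketone oxygen O4. What has to happen? O4-C2 forms and O6-C2 breaks. In the drawing, C1-C5 and C7-O6 each rise to a double bond, while O4-C1 and C5-C7 each drop to a single bond.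

What did the forecaster make of this? The forecaster reasoned that C2 could pass from O6 to O4 in a single concerted step through a cyclic transition state. The forecaster pictured the acetyl carbon as roughly tetrahedral and partly bonded to both oxygens. The forecaster reasoned that both sides should lie close in energy, since each is a conjugated enol ester with a conjugated carbonyl. The forecaster concluded that the transition state should be central. It expected both partial carbon-oxygen bonds to have nearly the same length, with the forming one slightly longer than the breaking one. And the height of the climb? The forecaster thought the cyanomethyl group should make O6 a better leaving group and O4 slightly less nucleophilic. The forecaster judged that nothing nearby should strongly help or hinder the cyclic arrangement. It reasoned that the main cost should be pulling the tetrahedral acetyl carbon into the ring. The forecaster concluded that the barrier should be neither very high nor very low.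

Now open the calculation, and begin with the bond that breaks. The path opens with O6-C2 measuring 1.40 Å at the reactant end of the path. The transition state has O6-C2 measuring 1.78 Å at the transition state. The forecast of 1.97 Å for O6-C2 came out 0.19 Å too long.

Now take the new bond. The path closes with O4-C2 measuring 1.39 Å at the product end of the path. The transition state has O4-C2 measuring 1.76 Å at the transition state. The forecast of 2.02 Å for O4-C2 came out 0.26 Å too long.

How far have the bonds come at that point? Charges are IAO charges and bond orders are Wiberg bond orders in the IAO basis, at B3LYP-D3(BJ)/def2-SVP. The two bonds at C2 appear as O4-C2 with a bond order of 0.45 at the transition state and O6-C2 with a bond order of 0.43. Along the carbon backbone you find C1-C5 with a bond order of 1.29 and C5-C7 with a bond order of 1.37. The two remaining carbon-oxygen bonds appear as C7-O6 with a bond order of 1.45 and O4-C1 with a bond order of 1.44. O4-C2 stands at 46% of its change in bond order, and O6-C2 stands at 55% of its change in bond order. On average the two forming and breaking bonds stand at 50% of their change in bond order, with a synchronicity of 0.92 at the transition state. The blind forecast that the transition state would be central holds: the saddle point is central.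

And the charges on the reacting atoms? The two oxygens begin with -0.42 e on O4 at the reactant end of the path and -0.32 e on O6. The transition state has -0.38 e on O4 at the transition state and -0.38 e on O6. For C2, the path gives 0.55 e on C2 at the reactant end of the path and 0.55 e on C2 at the transition state.

That leaves the energy. Unless something else is named, an energy here is a free energy (low modes after Grimme, 1 atm) at ωB97M-V/def2-TZVP on geometries from B3LYP-D3(BJ)/def2-SVP in the gas phase, and a barrier is counted from the reactant at its lowest located minimum. The step as drawn comes with a 3.3 kcal/mol reaction energy in free energy (low modes after Grimme, 1 atm) between the separate, relaxed molecules of the two sides at ωB97M-V/def2-TZVP//B3LYP-D3(BJ)/def2-SVP in the gas phase.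

What does a continuum around the molecule do to the climb? Going from the gas phase to the SMD (solvation model based on density) continuum model of acetonitrile at B3LYP-D3(BJ)/def2-SVP, in electronic energy, moves the barrier, counted from the reactant at its lowest located minimum, by 0.8 kcal/mol, which counts as about the same. Going from the gas phase to the SMD (solvation model based on density) continuum model of toluene at B3LYP-D3(BJ)/def2-SVP, in electronic energy, moves the barrier, counted from the reactant at its lowest located minimum, by 0.4 kcal/mol, which counts as about the same.

How high is the climb itself? On the geometries optimised at B3LYP-D3(BJ)/def2-SVP, the saddle point's and those of the minima on both sides, the barrier in free energy (low modes after Grimme, 1 atm) above the reactant at its lowest located minimum in the gas phase comes to 18.2 kcal/mol at B3LYP-D3(BJ)/def2-SVP, 18.1 kcal/mol at B3LYP-D3(BJ)/def2-TZVP, 18.8 kcal/mol at PBE0-D3(BJ)/def2-TZVP, 20.4 kcal/mol at ωB97X-D/6-311+G(d,p) and 20.2 kcal/mol at ωB97M-V/def2-TZVP. The blind forecast of 24.0 kcal/mol for the barrier in free energy (low modes after Grimme, 1 atm) above the reactant at its lowest located minimum at ωB97M-V/def2-TZVP//B3LYP-D3(BJ)/def2-SVP in the gas phase came out 3.8 kcal/mol too high.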